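How high is the barrier of the step `C[C:9](=O)[N:2](C)/[C:7](C)=[N:1]/c1cccc(F)c1>>C[C:9](=O)[N:1](c1cccc(F)c1)/[C:7](C)=[N:2]/C` at each of three levels of theory, and what does a change of level do to that barrier?

The new bond is C9-N1, and the bond that breaks is C9-N2. Within the amidine, N2-C7 rises to a double bond and C7-N1 drops to a single bond. As drawn, from left to right, this step is a 1,3-shift of an acyl group between the two nitrogens of an amidine.

The drawn structures show what has to happen. On the left, C9, with its methyl group and its carbonyl oxygen, stands on N2, which also carries a methyl group, while N1 carries the fluorinated phenyl ring and is the doubly bonded nitrogen. On the right, C9 stands on N1 beside that same ring, and N2, with its methyl group, is the doubly bonded nitrogen. C7 keeps its own methyl group on both sides and stays bonded to both nitrogens.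

The saddle point and the minima on both sides were optimised at B3LYP-D3(BJ)/def2-SVP. Both M06-2X/def2-TZVP and ωB97X-D/def2-TZVP are single points on those geometries. What does going from the geometry's own level to each of the two others do to the barrier? What height does the barrier have at each level? And what reaction energy belongs to each level?

What follows is electronic energy at B3LYP-D3(BJ)/def2-SVP in the gas phase wherever nothing else is named, with each barrier counted from the reactant at its lowest located minimum.

The shifts come now, one level at a time. Set against B3LYP-D3(BJ)/def2-SVP, M06-2X/def2-TZVP//B3LYP-D3(BJ)/def2-SVP raises the barrier, counted from the reactant at its lowest located minimum, by 2.8 kcal/mol, both in electronic energy in the gas phase. The second of the single-point levels comes next. Set against B3LYP-D3(BJ)/def2-SVP, ωB97X-D/def2-TZVP//B3LYP-D3(BJ)/def2-SVP moves the barrier, counted from the reactant at its lowest located minimum, by 0.3 kcal/mol, which counts as about the same, both in electronic energy in the gas phase.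

Now the barriers themselves, starting from the level of the geometry. The calculation gives the step a barrier of 30.2 kcal/mol in electronic energy above the reactant at its lowest located minimum at B3LYP-D3(BJ)/def2-SVP in the gas phase. The same saddle point and minima then carry a barrier of 33.0 kcal/mol in electronic energy above the reactant at its lowest located minimum at M06-2X/def2-TZVP//B3LYP-D3(BJ)/def2-SVP in the gas phase. Those structures also give a barrier of 30.5 kcal/mol in electronic energy above the reactant at its lowest located minimum at ωB97X-D/def2-TZVP//B3LYP-D3(BJ)/def2-SVP in the gas phase.

What separates the two sides of the step? Reactant and product are separated by a 6.3 kcal/mol reaction energy in electronic energy between the separate, relaxed molecules of the two sides at B3LYP-D3(BJ)/def2-SVP in the gas phase. Next stands a 6.5 kcal/mol reaction energy in electronic energy between the separate, relaxed molecules of the two sides at M06-2X/def2-TZVP//B3LYP-D3(BJ)/def2-SVP in the gas phase. Then comes a 5.9 kcal/mol reaction energy in electronic energy between the separate, relaxed molecules of the two sides at ωB97X-D/def2-TZVP//B3LYP-D3(BJ)/def2-SVP in the gas phase.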